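Where along its path does the saddle point of this step lie, and where does that place the step among others of its class?

At the reactant end of the path, before any bond has started to change, the molecule is `CS[C@@H]1C[C@:1]2(c3ccccc3)[N:4]=[CH:9][C@H:3]1[N:5]=[N:7]2`. The whole step as drawn is `CS[C@@H]1C[C@:1]2(c3ccccc3)[N:4]=[CH:9][C@H:3]1[N:5]=[N:7]2>>CS[C@@H]1C[C:1](c2ccccc2)=[N:4][CH:9]=[CH:3]1.[N:5]#[N:7]`. As drawn, from left to right, this step is a retro-Diels-Alder loss of dinitrogen from the bicyclic adduct of an azine and an alkene.

The reactant has two bridgehead carbons, C1 and C3, joined by three bridges of two atoms each. One bridge is the pair N7 and N5, linked to each other by a double bond, with N7 on C1 and N5 on C3. The second is the pair N4 and C9, also linked by a double bond, with N4 on C1 and C9 on C3. The third is a pair of unlabelled carbons: a methylene group on C1 and, on C3, a ring carbon that carries a methylthio group. Any two of the bridges, with C1 and C3, make a six-membered ring.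

Now the groups at the reacting atoms. C1 bears the phenyl group and has no hydrogen; its neighbours are the phenyl carbon, the methylene carbon, N4 and N7. C3 bears one hydrogen; its neighbours are N5, C9 and the carbon with the methylthio group. That group therefore stands next to C3 and on neither of the bridgehead carbons. C9 bears one hydrogen.

Two bonds break, C1-N7 and N5-C3, and no bond appears between atoms that were apart in the reactant. N7 and N5 leave as dinitrogen, `[N:5]#[N:7]`, and N7-N5 goes from the double bond of the reactant to the triple bond of that molecule. In the remaining ring, C1-N4 rises to a double bond, C9-N4 drops to a single bond and C3-C9 rises to a double bond. The organic product is `CS[C@@H]1C[C:1](c2ccccc2)=[N:4][CH:9]=[CH:3]1`, a six-membered ring of N4 and five carbons. In it the phenyl group still stands on C1, the methylene group still links C1 to the carbon with the methylthio group, and that carbon is still bonded to C3.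

How far have C1-N7 and N5-C3 come at the saddle point?

Energies are electronic, at B3LYP-D3(BJ)/def2-SVP in the gas phase, counted from the minimum at the reactant end of the path; how far a bond has come means the share made of its change in Wiberg bond order between the path's two ends. This step's barrier is 5.3 kcal/mol and its reaction energy -41.7 kcal/mol. The saddle point has C1-N7 at 1.82 Å (bond order 0.57) and N5-C3 at 1.78 Å (bond order 0.62). There the two breaking bonds have come 35% of their way on the mean; in its class, 376 steps computed alike, the median is 39% and eight of ten lie between 36% and 42%: this step lies at the lower edge of that span, within a point of its end. Cut in two at their median reaction energy, -35.3 kcal/mol, these steps stand so: the more downhill half has its saddle points at a median of 38%, the other half at 39%: within a point of each other: in this class the two halves do not part; this step is of the more downhill half. Its class beside two others computed alike, in the order of their median reaction energies; each gives that median and the median of how far the bonds have come at the saddle points: this step's class, 376 steps: -35.3 kcal/mol, 39%; a hetero-Diels-Alder reaction of a diene with a heterodienophile, 617 steps: -15.4 kcal/mol, 43%; an uncatalysed transfer of two hydrogens from an alcohol to a carbonyl group, 133 steps: +6.0 kcal/mol, 51%. On a next step of this step's class allow for 3 points to either side of the class's median: eight of ten or more of its steps lie within that.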